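What bonds change in the step drawn below, and what barrier does the calculation give for it? In `CC1(C)[CH:8]=[CH:9][CH:1]=[CH:2]1`, C8 and C2 each carry one hydrogen, and each stands next to the ring carbon that bears two methyl groups. In `C[C:7](c1ccccc1)=[S:6]`, C7 carries a methyl group and a phenyl group and is doubly bonded to S6. The two molecules react as drawn: `CC1(C)[CH:8]=[CH:9][CH:1]=[CH:2]1.C[C:7](c1ccccc1)=[S:6]>>CC1(C)[C@H:8]2[CH:9]=[CH:1][C@@H:2]1[S:6][C@@:7]2(C)c1ccccc1`. The step drawn here, read from left to right, is a hetero-Diels-Alder reaction of a diene with a thiocarbonyl compound.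

The five-membered ring of the diene holds the double bonds C8-C9 and C1-C2, linked by the single bond C9-C1, with C8 and C2 as the two ends of the diene. The partner brings the double bond C7-S6. Two bonds form: C8-C7 joins a diene end to the thiocarbonyl carbon, and C2-S6 joins the other diene end to sulfur. C7-S6 drops to a single bond. C8-C9 and C1-C2 each drop to a single bond, and C9-C1 rises to a double bond. What is new in `CC1(C)[C@@H:2]2[CH:1]=[CH:9][C@H:8]1[C@:7](C)(c1ccccc1)[S:6]2` is a six-membered ring through C8, C9, C1, C2, S6 and C7, spanned by the dimethyl carbon as a one-atom bridge between C8 and C2. C8 now bears C7 beside its hydrogen, C2 bears S6 beside its hydrogen, C7 bears C8 and S6 beside its methyl and phenyl groups, and S6 is a sulfide sulfur between C2 and C7.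

Both barriers are electronic energies in the gas phase, counted from the separated molecules, on geometries from B3LYP-D3(BJ)/def2-SVP. This step's barrier is 9.0 kcal/mol at B3LYP-D3(BJ)/def2-SVP and 14.4 kcal/mol at ωB97M-V/def2-TZVP: it moves by +5.4 kcal/mol. Computed alike, 148 steps of its class show a median move of +6.1 kcal/mol; the middle eight tenths reach from +3.9 kcal/mol to +7.2 kcal/mol: this step lies inside that span. What carries over to a next step computed alike is the barrier at B3LYP-D3(BJ)/def2-SVP plus the class's median, with an allowance of 2.2 kcal/mol, as an estimate of the barrier at ωB97M-V/def2-TZVP: in eight of ten cases or more a counted step stayed within the allowance. Left as it stands, this step's 9.0 kcal/mol at B3LYP-D3(BJ)/def2-SVP lies 5.4 kcal/mol from its barrier at ωB97M-V/def2-TZVP; the sum with the median, 15.1 kcal/mol, is 0.7 kcal/mol off, within the allowance. The 148 steps counted include this step.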